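`C[C:2]1(C)[O:7][CH:5]=[C:4]1CC#N>>C[C:2](C)=[C:4](CC#N)[CH:5]=[O:7]`

`CCC(=O)[C:4]1=[CH:5][O:7][C:2]1(C)C>>CCC(=O)[C:4]([CH:5]=[O:7])=[C:2](C)C`

Each of the two reactions drawn here, read from left to right, is a four-electron ring opening of a 2H-oxete.

In both reactions the reactant is a four-membered ring of three carbon atoms and one oxygen atom, with a carbon-carbon double bond in the ring and two methyl groups on its saturated carbon. That saturated carbon is C2, the ring oxygen is O7, and the double bond joins C4 to C5, which bears a hydrogen. One bond breaks, O7-C2, and the ring opens to a chain; no bond forms between atoms that were apart. O7-C5 rises to a double bond, C4-C2 rises to a double bond, and C5-C4 drops to a single bond. The one group that differs stands on C4: a cyanomethyl group in the cyanomethyl member, joined through its methylene carbon, and a propanoyl group in the propanoyl member, joined through its carbonyl carbon. C4 is no end of the bond that breaks, but it is bonded directly to C2, which is. Each product is an open-chain aldehyde: C5 and O7 make up the aldehyde group on C4, which also carries the varied group and is doubly bonded to C2, and C2 keeps its two methyl groups. The product of the propanoyl member also holds the ketone carbonyl of the propanoyl group.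

One set of geometries, from B3LYP-D3(BJ)/def2-SVP, serves both levels; the kind of energy and the medium stay the same throughout: electronic energy, in the gas phase; at 1.0 kcal/mol or less a gap counts as too close to call; both members' barriers are counted from the reactant at its lowest located minimum. At B3LYP-D3(BJ)/def2-SVP the calculation gives 25.0 kcal/mol for the cyanomethyl member and 19.7 kcal/mol for the propanoyl member: the two lie 5.3 kcal/mol apart, and the propanoyl member has the lower barrier. At B3LYP-D3(BJ)/def2-TZVP one finds a barrier of 22.9 kcal/mol for the cyanomethyl member and of 18.2 kcal/mol for the propanoyl member; the propanoyl member's is the lower by 4.7 kcal/mol. The barriers move by -2.1 kcal/mol for the cyanomethyl member and by -1.5 kcal/mol for the propanoyl member between B3LYP-D3(BJ)/def2-SVP and B3LYP-D3(BJ)/def2-TZVP; taken as the propanoyl member's barrier less the cyanomethyl member's, the gap is -5.3 kcal/mol at B3LYP-D3(BJ)/def2-SVP and -4.7 kcal/mol at B3LYP-D3(BJ)/def2-TZVP, a move of 0.6 kcal/mol. Across 368 counted pairs of 264 reactions in this class, the median size of a barrier's move is 1.8 kcal/mol, that of a gap's move 0.3 kcal/mol; 0.6 kcal/mol or less is the move of eight gaps in ten; the order that is called at B3LYP-D3(BJ)/def2-SVP, in 296 pairs, stands at B3LYP-D3(BJ)/def2-TZVP in 291, is turned round in none and is too close to call in 5; the count takes in this pair too. Turning to a further pair of the class, the estimate of the gap at B3LYP-D3(BJ)/def2-TZVP is the gap at B3LYP-D3(BJ)/def2-SVP, to within 0.6 kcal/mol in eight cases of ten; a barrier by itself moves by 1.8 kcal/mol in the median, at least twice as far as a gap (0.3 kcal/mol); how true either level is lies outside these numbers. Worked on this pair: a move of 0.6 kcal/mol, within the allowance of 0.6 kcal/mol; the propanoyl member has the lower barrier at B3LYP-D3(BJ)/def2-SVP and at B3LYP-D3(BJ)/def2-TZVP alike: the order holds.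

How often such an estimate holds was counted on some computed cases of the class; for further cases it may hold less often.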